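`FC(F)[C:1]#[N+:5][S-:9].C[C:3]1=[CH:7]CCCC1=O`

As drawn, a difluoromethyl group sits on C1 of the nitrile sulfide, and on the alkene of the cyclohexenone a methyl group and the ring carbonyl carbon sit on C3, while C7 bears one hydrogen and a ring methylene: `FC(F)[C:1]#[N+:5][S-:9].C[C:3]1=[CH:7]CCCC1=O>>C[C@:3]12C(=O)CCC[C@H:7]1[C:1](C(F)F)=[N:5][S:9]2`. The step drawn here, read from left to right, is a 1,3-dipolar cycloaddition of a nitrile sulfide to an alkene.

The nitrile sulfide `FC(F)[C:1]#[N+:5][S-:9]` is a chain of three atoms, C1, N5 and S9, with a triple bond between C1 and N5, the formal positive charge on N5 and the formal negative charge on S9. The difluoromethyl group is its only substituent. The partner `C[C:3]1=[CH:7]CCCC1=O` is a six-membered cyclic ketone whose ring double bond stands next to the carbonyl group. Of the two alkene carbons, C3 is the one bonded to the carbonyl carbon, and it carries no hydrogen; C7 is the one remote from the carbonyl group.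

Two bonds form: C1-C7 joins the carbon end of the nitrile sulfide to the alkene carbon that bears hydrogen, and S9-C3 joins its sulfur end to the alkene carbon that bears the methyl group. C7-C3 drops to a single bond. C1-N5, a triple bond as drawn, becomes a double bond, and the formal charges on N5 and S9 are gone. The carbonyl group, the methyl group and the difluoromethyl group take part in no bond change as drawn.

What is new in the product `C[C@@:3]12[S:9][N:5]=[C:1](C(F)F)[C@@H:7]1CCCC2=O` is a five-membered ring of one sulfur, one nitrogen and three carbons, fused to the cyclohexanone ring through the former alkene bond. C3 is now a quaternary carbon bearing sulfur, and C7 bears C1 and keeps its hydrogen.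

Barriers from the complex of the two partners, in electronic energy, in the gas phase, on geometries optimised at B3LYP-D3(BJ)/def2-SVP. A complex of the two molecules lies 9.0 kcal/mol below them at B3LYP-D3(BJ)/def2-SVP, and the saddle point 2.5 kcal/mol below them: counted from the separated molecules the barrier would be negative, so the barriers here count from the complex. The depth of the complex is no sharp number here: in a double-zeta basis close partners borrow each other's basis functions, and that lowers both the complex and the transition state by a few kcal/mol against the separated molecules. +3.3 kcal/mol: by so much this step's barrier moves from B3LYP-D3(BJ)/def2-SVP, 6.5 kcal/mol, to ωB97M-V/def2-TZVP, 9.8 kcal/mol. For that change the class's median is +2.8 kcal/mol over 667 steps computed alike; eight of ten lie between +1.7 kcal/mol and +4.0 kcal/mol; this step lies inside that span. A next step of this class computed alike: its barrier at B3LYP-D3(BJ)/def2-SVP plus the class's median, give or take 1.2 kcal/mol, is what to expect at ωB97M-V/def2-TZVP: it held in eight of ten or more of these steps. For this step the sum is 9.3 kcal/mol and the barrier at ωB97M-V/def2-TZVP 9.8 kcal/mol: 0.5 kcal/mol apart, within the allowance; with nothing added the two barriers lie 3.3 kcal/mol apart; this step is itself among the 667 steps counted.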